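In `C[CH2:8][OH:4].C[C:5](C)=[N:7]c1cc(F)cc(F)c1>>C[CH:8]=[O:4].C[CH:5](C)[NH:7]c1cc(F)cc(F)c1` four bonds to hydrogen change: H8-C5 and H4-N7 form, while H8-C8 and O4-H4 break. The structures show where each hydrogen starts and ends. In `C[CH2:8][OH:4]`, H8 sits on C8 and H4 sits on the neighbouring oxygen O4. In `C[C:5](C)=[N:7]c1cc(F)cc(F)c1`, C5 carries two methyl groups and is double-bonded to N7, and N7 carries a phenyl ring with two fluorines. H8 thus passes from carbon to carbon, and H4 passes from oxygen to nitrogen. C8-O4 rises to a double bond in `CC=O`, and C5-N7 drops to a single bond in `CC(C)Nc1cc(F)cc(F)c1`.

The step drawn here, read from left to right, is an uncatalysed transfer of two hydrogens from an alcohol to an imine.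

The saddle point of this step and the minima on both sides were optimised at B3LYP-D3(BJ)/def2-SVP, and each other level discussed here is a single point on those geometries. The drawing leaves two matters open. How high is the barrier at the level of the geometry itself? And how far does that number differ at the other levels, on these same structures? The reaction energy invites the same two questions.

What follows is electronic energy at B3LYP-D3(BJ)/def2-SVP in the gas phase, with each barrier counted from the separated molecules, wherever nothing else is named. For the saddle point, the calculation arrives at a 17.9 kcal/mol barrier in electronic energy above the separated molecules at B3LYP-D3(BJ)/def2-SVP in the gas phase. The step as a whole comes with a reaction energy that comes to -8.9 kcal/mol in electronic energy between the separate, relaxed molecules of the two sides at B3LYP-D3(BJ)/def2-SVP in the gas phase.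

Three further levels remain, and their names suggest an order. B3LYP-D3(BJ)/def2-TZVP comes first: it keeps the functional of the geometry's level and replaces the basis set. What does this single point give? For the saddle point it yields a 24.5 kcal/mol barrier in electronic energy above the separated molecules at B3LYP-D3(BJ)/def2-TZVP//B3LYP-D3(BJ)/def2-SVP in the gas phase. Beside that barrier stands a reaction energy that comes to -6.1 kcal/mol in electronic energy between the separate, relaxed molecules of the two sides at B3LYP-D3(BJ)/def2-TZVP//B3LYP-D3(BJ)/def2-SVP in the gas phase. In electronic energy in the gas phase, the change from B3LYP-D3(BJ)/def2-SVP to B3LYP-D3(BJ)/def2-TZVP//B3LYP-D3(BJ)/def2-SVP raises the barrier, counted from the separated molecules, by 6.6 kcal/mol.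

The next two levels share another functional and differ from each other in basis set. M06-2X/6-31G(d) replaces both the functional and the basis set of the geometry's level. On the same saddle point, this single point yields a 26.0 kcal/mol barrier in electronic energy above the separated molecules at M06-2X/6-31G(d)//B3LYP-D3(BJ)/def2-SVP in the gas phase. The two sides of the step are then separated by a reaction energy that comes to -7.4 kcal/mol in electronic energy between the separate, relaxed molecules of the two sides at M06-2X/6-31G(d)//B3LYP-D3(BJ)/def2-SVP in the gas phase. In electronic energy in the gas phase, the change from B3LYP-D3(BJ)/def2-SVP to M06-2X/6-31G(d)//B3LYP-D3(BJ)/def2-SVP raises the barrier, counted from the separated molecules, by 8.1 kcal/mol.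

The last single point keeps that functional and takes up the basis set already met in the first one. What becomes of the two numbers here? The saddle point now comes out with a 29.8 kcal/mol barrier in electronic energy above the separated molecules at M06-2X/def2-TZVP//B3LYP-D3(BJ)/def2-SVP in the gas phase. The step as a whole carries a reaction energy that comes to -5.7 kcal/mol in electronic energy between the separate, relaxed molecules of the two sides at M06-2X/def2-TZVP//B3LYP-D3(BJ)/def2-SVP in the gas phase. In electronic energy in the gas phase, the change from B3LYP-D3(BJ)/def2-SVP to M06-2X/def2-TZVP//B3LYP-D3(BJ)/def2-SVP raises the barrier, counted from the separated molecules, by 11.9 kcal/mol.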